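In `O=C1N(C(=O)N(Cc2cccc([N+]([O-])=O)c2)[C:9]1=[CH2:8])CC(O)=O.C[CH:6]C>>c1c([N+](=O)[O-])cc(CN2C(=O)N(C([C:9]2[CH2:8][CH:6](C)C)=O)CC(=O)O)cc1`, C8-C6 has to be made and no bond is drawn as broken outright; C8-C9, a double bond on the left, becomes a single bond on the right. What happens here is an attack of a carbon radical on the methylene carbon of an alkene that bears a carbonyl group. C6 is the radical carbon of the isopropyl radical and bears two methyl groups and one hydrogen. C8 is the methylene carbon of the substrate and carries two hydrogens besides its link to C9. C9 belongs to a five-membered ring, where it is bonded to a ring carbonyl carbon and to the ring nitrogen that carries the nitrobenzyl group. In the product, the radical carbon is drawn at C9, inside that ring. Two questions about the geometry are open. How far apart are C6 and C8 at the transition state, and how far has C8-C9 stretched there? The new bond appears with C8-C6 measuring 2.42 Å at the saddle and C8-C6 measuring 1.54 Å in the path's last minimum. The two alkene carbons stand with a C8-C9 length of 1.32 Å at the start of the path, C8-C9 measuring 1.34 Å at the saddle and C8-C9 measuring 1.48 Å in the path's last minimum. The energies come next: how high does the barrier lie, and where does the step lie overall? Throughout, gas-phase electronic energy is meant, measured from the partners' complex. Energies and geometries come from the neural network potential OrbMol v2. The calculation shows a barrier of 3.4 kcal/mol. The step comes out with a reaction energy of -36.9 kcal/mol, from the first minimum to the last. Just one starting conformer and arrangement of the partners was followed. The potential was fitted to ωB97M-V/def2-TZVPD.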